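Student: How do the bonds change in this reaction, and how high is its barrier?

Tutor: Let us begin at the reactant end, with the two partners as they are drawn, and read the structures slowly. The reaction is `C/[N+:6]([CH2-:9])=[CH:1]/[C:5](C)=O.COC[CH:7]=[CH2:3]>>COC[C@@H:7]1[C@@H:1]([C:5](C)=O)[N:6](C)[CH2:9][CH2:3]1`. As drawn, from left to right, this step is a 1,3-dipolar cycloaddition of an azomethine ylide to an alkene.

The ylide is `C/[N+:6]([CH2-:9])=[CH:1]/[C:5](C)=O`. Take its atoms in turn. N6 carries a methyl group and the formal positive charge. It is double-bonded to C1 and single-bonded to C9, and C9 is a methylene end with the formal negative charge. C1 holds one hydrogen and is joined to C5, a carbonyl carbon that also bears a methyl group. C9, N6 and C1 make up a three-atom unit with C9 and C1 at its ends.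

The alkene is `COC[CH:7]=[CH2:3]`. Its double bond is C7-C3. C3 is a terminal methylene, and C7 holds one hydrogen and the methoxymethyl group.

Now read the product, `COC[C@@H:7]1[C@@H:1]([C:5](C)=O)[N:6](C)[CH2:9][CH2:3]1`. C1 is bonded to C7, and C9 is bonded to C3. So two bonds form, C1-C7 and C9-C3, and C7-C3 drops to a single bond. N6 is neutral there, joined to C1 by a single bond. The product holds a five-membered ring. Walking round it, you meet C7, C1, N6, C9 and C3, and then C7 again.

Two conventions, and then we follow the path. Unless something else is named, barriers are counted from the complex of the two partners and given in electronic energy, in the gas phase, at B3LYP-D3(BJ)/def2-SVP. Bond orders are Wiberg bond orders in the IAO basis. Along the path the bonds change in one stage.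

Where does the transition state lie? The transition state is reached at 38% of the stretch of the path in which the bonds change. Look at C1 and C7, and at C9 and C3, at that spot: once 38% of the stretch of the path in which the bonds change lies behind, the electronic energy at B3LYP-D3(BJ)/def2-SVP in the gas phase has come to 8.1 kcal/mol above the complex of the two partners; C1-C7 measures 2.52 Å (bond order 0.22), C9-C3 measures 2.26 Å (0.35).

How high is the barrier? The calculation gives an 8.1 kcal/mol barrier above the complex of the two partners, in electronic energy at B3LYP-D3(BJ)/def2-SVP in the gas phase. Beside it stands a 10.2 kcal/mol barrier above the complex of the two partners, in electronic energy at ωB97M-V/def2-TZVP//B3LYP-D3(BJ)/def2-SVP in the gas phase.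

How far has the bond making come at this point? The two forming bonds have made 28% of their change in bond order at the transition state, on average: by that measure (under 40% early, over 60% late) it is early; where it lies on the way, in per cent of the stretch, is another measure. This path runs through an endo transition state, with the C5 carbonyl group s-cis to the ylide's C1-N6 double bond. Endo means that the methoxymethyl group on the alkene points to the side of the dipole's middle atom.

Now look again at C1 and C7, and at C9 and C3, at another point of the stretch: once 96% of the stretch of the path in which the bonds change lies behind, the electronic energy at B3LYP-D3(BJ)/def2-SVP in the gas phase has come to 29.4 kcal/mol below the complex of the two partners; C1-C7 measures 1.78 Å (bond order 0.83), C9-C3 measures 1.57 Å (0.97).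

From the point at 96% of that stretch the energy has 10.8 kcal/mol yet to fall to the minimum at the product end of the path. The step as a whole carries a reaction energy of -40.2 kcal/mol between the minima at the two ends of the path, in electronic energy at B3LYP-D3(BJ)/def2-SVP in the gas phase. On the same geometries the more reliable ωB97M-V/def2-TZVP gives this step a reaction energy of -48.2 kcal/mol.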